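`O=[C:6]=[C:7](F)F.COC(OC)[C:8]#[C:2]C(F)(F)F`

What does a single group on C8 do to the barrier of this cycloaddition, and what goes with it at the transition state?

Let us put both reactions on the board. The dimethoxymethyl member runs `O=[C:6]=[C:7](F)F.COC(OC)[C:8]#[C:2]C(F)(F)F>>COC(OC)[C:8]1=[C:2](C(F)(F)F)[C:6](=O)[C:7]1(F)F`, and the trimethylsiloxy member runs `O=[C:6]=[C:7](F)F.C[Si](C)(C)O[C:8]#[C:2]C(F)(F)F>>C[Si](C)(C)O[C:8]1=[C:2](C(F)(F)F)[C:6](=O)[C:7]1(F)F`. The partner on the left is the same in both, `O=[C:6]=[C:7](F)F`: C6 carries the oxygen and C7 carries two fluorines. In the alkyne, C2 carries a trifluoromethyl group in both members, and C8 carries the group we have changed. In one member a carbon with two methoxy groups is attached to C8; in the other, an oxygen with a trimethylsilyl group is attached to it. Reading the products, C7-C8 forms and C6-C2 forms. Each product holds a four-membered ring. Our change sits directly on C8, an atom that takes a new bond.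

Three questions stand open. How high is each barrier? How do the two new bonds stand at each transition state? What charge sits on each of the four reacting carbons?

We start with the energies. Here the level is ωB97M-V/def2-TZVP//B3LYP-D3(BJ)/def2-SVP in the gas phase, energies are told in electronic energy and a barrier is measured from the complex of the two partners, save where something else is named. In the calculation, from the dimethoxymethyl member to the trimethylsiloxy member the barrier in electronic energy above the complex of the two partners at ωB97M-V/def2-TZVP//B3LYP-D3(BJ)/def2-SVP in the gas phase goes down by 7.5 kcal/mol, from 14.1 kcal/mol to 6.6 kcal/mol. Beside that number we can write the values from the geometry's own functional. The dimethoxymethyl member shows an 11.3 kcal/mol barrier in electronic energy above the complex of the two partners at B3LYP-D3(BJ)/def2-SVP in the gas phase for the dimethoxymethyl member. The trimethylsiloxy member shows a 4.9 kcal/mol barrier in electronic energy above the complex of the two partners at B3LYP-D3(BJ)/def2-SVP in the gas phase for the trimethylsiloxy member.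

Now we turn to the two saddle points, and the charges are IAO charges and the bond orders are of Wiberg's kind, in the IAO basis, at B3LYP-D3(BJ)/def2-SVP. The group stands on C8. The bond to ask about is C7-C8: how does it stand against C6-C2 in each member? The optimised structures answer together: at the transition state of the dimethoxymethyl member, C7-C8 is less advanced than C6-C2, and at the transition state of the trimethylsiloxy member, C7-C8 is less advanced than C6-C2. How far have the two new bonds come on average? The mean share of their change in bond order that the two forming bonds have made at the transition state of the dimethoxymethyl member, 20%, is larger than that at the transition state of the trimethylsiloxy member, 12%, and the transition state is early in both members. How evenly do they change? The synchronicity at the transition state of the dimethoxymethyl member, 0.44, is larger than that at the transition state of the trimethylsiloxy member, 0.21.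

Where does each step end? The reaction energy in electronic energy between the minima at the two ends of the path at ωB97M-V/def2-TZVP//B3LYP-D3(BJ)/def2-SVP in the gas phase for the dimethoxymethyl member, -70.2 kcal/mol, is higher than that for the trimethylsiloxy member, -79.7 kcal/mol.

Back on the board, we write a charge beside each reacting carbon, starting at the site of the change. On C8, the charge on C8 at the transition state of the dimethoxymethyl member, 0.07 e, is more negative than that at the transition state of the trimethylsiloxy member, 0.29 e. Its alkyne neighbour comes next: the charge on C2 at the transition state of the dimethoxymethyl member, -0.08 e, is more positive than that at the transition state of the trimethylsiloxy member, -0.24 e. Across on the other partner, the charge on C6 at the transition state of the trimethylsiloxy member, 0.29 e, is more positive than that at the transition state of the dimethoxymethyl member, 0.26 e. That leaves the carbon with the two fluorines: the charge on C7 at the transition state of the dimethoxymethyl member, 0.41 e, is more positive than that at the transition state of the trimethylsiloxy member, 0.34 e.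

Does the charge on C7 go along with the barrier here?

In this pair the lower barrier in electronic energy above the complex of the two partners at ωB97M-V/def2-TZVP//B3LYP-D3(BJ)/def2-SVP in the gas phase goes with the less positive charge on C7 at the transition state.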